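Question: for the boat path of the rearrangement `Cl[C:9]([CH2:3][CH2:8][CH:4]=[CH2:1])=[CH2:7]>>Cl[C:9](=[CH2:3])[CH2:7][CH2:1][CH:4]=[CH2:8]`, how high is the barrier, how long are the two partial bonds at the transition state, and where along the path does that transition state lie?

The forecaster could see the two drawn structures, the list of bonds that change, the boat shape of the ring of six reacting atoms, and the method and medium to be used. It could see no energy, no distance and no bond order from the calculation.

The structures themselves say this. The reactant `C=CCCC(=C)Cl` is a chain of six carbons with a double bond at either end and a chlorine on C9. C8-C3 breaks, and C1-C7 forms. C4-C8 rises to a double bond, and C3-C9 rises to a double bond. C1-C4 drops to a single bond, and C9-C7 drops to a single bond. The product `C=CCCC(=C)Cl` is written with the same connectivity as the reactant, so the step turns the compound into itself with the carbon labels exchanged. The chlorine stays on C9 throughout.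

From this the forecaster reasoned toward the barrier. It thought that the boat arrangement would set the two three-carbon halves face to face and eclipsed. It expected a repulsion through space between C9 and C4, and it expected this to put the boat path above the chair alternative. The forecaster judged that the chlorine on C9 would take something off the barrier, but it held that the cost of the boat would weigh heavier. On position, the forecaster argued that a step which returns the same compound should have its transition state midway. The two partial bonds should then be close to equal in length. The forecaster assumed that a boat would carry rather long partial bonds. It guessed that the breaking bond might be a touch longer than the forming one, since it thought that the chlorine would skew the electron distribution.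

Now the calculation, geometry first. The breaking bond starts from a C8-C3 distance of 1.54 Å at the reactant end of the path, and the forming bond ends at a C1-C7 distance of 1.54 Å at the product end of the path. At the saddle point the calculation gives 2.15 Å for C1-C7 and 2.15 Å for C8-C3 at the transition state. For how far the bonding has changed a convention is needed: the charges are IAO charges and the bond orders are of Wiberg's kind, in the IAO basis, at B3LYP-D3(BJ)/def2-SVP. The two partial bonds show a bond order of 0.44 for C1-C7 at the transition state and a bond order of 0.44 for C8-C3. In the half centred on C4 the calculation gives a bond order of 1.46 for C4-C8 and a bond order of 1.46 for C1-C4. In the half that carries chlorine it gives a bond order of 1.43 for C3-C9 and a bond order of 1.43 for C9-C7. As a measure of progress, the two forming and breaking bonds have made 50% of their change in bond order on average. The calculation also gives a synchronicity of 0.89 at the transition state, and along the path the bonds change in one stage.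

The energies need their convention too: what follows is electronic energy at ωB97M-V/def2-TZVP on geometries from B3LYP-D3(BJ)/def2-SVP in the gas phase wherever nothing else is named, with each barrier counted from the minimum at the reactant end of the path. The two ends of the path are the same compound, and the calculation gives a reaction energy of 0.0 kcal/mol in electronic energy between the minima at the two ends of the path at ωB97M-V/def2-TZVP//B3LYP-D3(BJ)/def2-SVP in the gas phase. The climb to the boat saddle point comes out as a barrier of 43.9 kcal/mol in electronic energy above the minimum at the reactant end of the path at ωB97M-V/def2-TZVP//B3LYP-D3(BJ)/def2-SVP in the gas phase.

The verdicts follow, guess by guess. On the energy: the blind forecast of 41.0 kcal/mol for the barrier in electronic energy above the minimum at the reactant end of the path at ωB97M-V/def2-TZVP//B3LYP-D3(BJ)/def2-SVP in the gas phase came out 2.9 kcal/mol too low. On the forming bond: the blind forecast of 2.15 Å for C1-C7 at the transition state came out exactly right, which counts as a hit. On the breaking bond: the forecast of 2.17 Å for C8-C3 came out 0.02 Å too long, which counts as a hit. On the place of the saddle point along the path: the blind forecast that the transition state would be central holds: this is a central transition state.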